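The forecaster could see the structures, the bonds that change, the level and the medium. It could see no energy, no distance and no charge from the calculation. So start with what anyone may read off the drawing: `O=[C:5]1[CH:2]=[C:3](C(F)(F)F)[C@@H:7]1OC(F)(F)F>>O=[C:5]=[CH:2]/[C:3](C(F)(F)F)=[CH:7]/OC(F)(F)F`. The molecule on the left has a four-membered ring. C5 carries the carbonyl oxygen, C3 carries the trifluoromethyl group, and C7 carries the trifluoromethoxy group and a hydrogen. Reading across the arrow, C5-C7 breaks, C3-C7 rises to a double bond, C5-C2 rises to a double bond, and C2-C3 drops to a single bond. The step drawn here, read from left to right, is an electrocyclic ring opening of a cyclobutenone to a vinylketene.

Three questions stand open: how high is the climb, how long is C5-C7 at the top, and what does the transition state look like?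

The forecaster reasoned that the oxygen on C7 would still act as a weak donor despite the three fluorines. It expected that group to rotate outward and its lone pair to mix with the breaking sigma orbital, which should put the barrier somewhat below that of an unsubstituted ring. The forecaster thought the trifluoromethyl group on C3 should matter only modestly to the barrier. The forecaster reasoned that a carbonyl partner would leave the ring somewhat looser. It expected C5-C7 at the top to be stretched yet still far from broken. The forecaster judged the transition state central, since it expected a mildly exothermic reaction, a breaking bond roughly midway and a pi system caught in mid-change.

Each of those claims now needs a number, and a number needs a convention. The level is ωB97M-V/def2-TZVP//B3LYP-D3(BJ)/def2-SVP in the gas phase and the energies are given in electronic energy, unless something else is named; a barrier is counted from the minimum at the reactant end of the path. How high is the climb, and how much does the answer move from one method to another? The barrier in electronic energy above the minimum at the reactant end of the path in the gas phase, always with the saddle point and the minima on both sides as optimised at B3LYP-D3(BJ)/def2-SVP, comes to 21.9 kcal/mol at B3LYP-D3(BJ)/def2-SVP, 25.8 kcal/mol at M06-2X/6-31G(d), 25.8 kcal/mol at ωB97X-D/6-311+G(d,p), 25.2 kcal/mol at ωB97X-D/def2-TZVP and 25.2 kcal/mol at ωB97M-V/def2-TZVP. The blind forecast of 25.0 kcal/mol for the barrier in electronic energy above the minimum at the reactant end of the path at ωB97M-V/def2-TZVP//B3LYP-D3(BJ)/def2-SVP in the gas phase was 0.2 kcal/mol too low, which counts as a hit.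

Does a surrounding medium move that height? Going from the gas phase to the SMD (solvation model based on density) continuum model of acetonitrile at B3LYP-D3(BJ)/def2-SVP, in electronic energy, raises the barrier, counted from the reactant at its lowest located minimum, by 2.1 kcal/mol. A further medium brings a companion figure: going from the gas phase to the SMD (solvation model based on density) continuum model of toluene at B3LYP-D3(BJ)/def2-SVP, in electronic energy, raises the barrier, counted from the reactant at its lowest located minimum, by 1.4 kcal/mol.

How do the two ends of the path compare? The calculation reports a -2.2 kcal/mol reaction energy in electronic energy between the minima at the two ends of the path at ωB97M-V/def2-TZVP//B3LYP-D3(BJ)/def2-SVP in the gas phase. Does anything stand between those ends? The path runs in one stage, and its saddle point carries a single imaginary frequency of 585i cm-1.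

What has to be known next is the geometry at the top. The path sets out from C5-C7 at 1.57 Å at the reactant end of the path and arrives at C5-C7 at 2.08 Å at the transition state. The forecast of 2.10 Å for C5-C7 was 0.02 Å too long, which counts as a hit.

A distance alone leaves open how much bonding remains, so the electrons must be asked as well. The bond orders are of Wiberg's kind, in the IAO basis and the charges are IAO charges, at B3LYP-D3(BJ)/def2-SVP. The optimised structure has a bond order of 0.42 for C5-C7 at the transition state, a bond order of 1.30 for C5-C2 and a bond order of 1.28 for C3-C7. The fourth bond in question stands at a bond order of 1.44 for C2-C3.

Has charge shifted on the two atoms of the breaking bond? The carbonyl carbon goes from 0.38 e on C5 at the reactant end of the path to 0.39 e on C5 at the transition state. Its partner goes from 0.03 e on C7 at the reactant end of the path to -0.03 e on C7 at the transition state.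

How far along is the breaking bond? C5-C7 has made 55% of its change in bond order. What, then, is the look of the transition state? The blind forecast that the transition state would be central holds: this is a central transition state.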